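What could the forecaster see, and what was hidden from it? It saw two drawn structures, `[O-:6]O` and `C[C@H:8]([Br:3])c1ccccc1`, the two products, and the list of bonds that change. It saw no energy, no length and no charge. To fix names at the outset: partner A is `[O-:6]O`, which bears O6, and partner B is `C[C@H:8]([Br:3])c1ccccc1`, which bears Br3 and C8. In the drawing O6 bears a formal negative charge and has a second oxygen as its neighbour. C8 carries a methyl group, a phenyl ring, a hydrogen and Br3. O6-C8 forms, C8-Br3 breaks, and the configuration at C8 is inverted in the product as drawn.

From this the forecaster reasoned toward a barrier. It reasoned that the lone pairs on the neighbouring oxygen should sharpen the attack of O6. It thought that bromide should leave readily in a polar medium. The methyl group was expected to add something to the barrier, while the phenyl ring was expected to stabilise a flattened carbon with partial positive charge. The forecaster argued that the cost of bringing two species together should then leave a barrier of middling height. Both changing bonds were expected to be stretched at the saddle point. The forecaster judged that making and breaking should be roughly in balance, and so it expected a central transition state.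

What has to be known to begin with? The geometry of the saddle point, starting with the bond that opens. The optimised structures have C8-Br3 at 2.05 Å at the reactant end of the path and C8-Br3 at 2.34 Å at the transition state. The forecast of 2.42 Å for C8-Br3 is 0.08 Å longer than the calculated value and counts as a hit. How close has the oxygen come by then? The saddle point shows O6-C8 at 2.61 Å, against O6-C8 at 1.45 Å at the product end of the path. On that distance, the blind forecast of 2.10 Å for O6-C8 at the transition state is 0.51 Å shorter than the calculated value. Is the attack collinear? The three reacting atoms make an angle O6-C8-Br3 of 160° at the transition state.

Lengths alone do not tell how much bonding there is, and a second measure is needed. For what comes next, bond orders are Wiberg bond orders in the IAO basis and charges are IAO charges, at B3LYP-D3(BJ)/ma-def2-SVP (with p functions on hydrogen). By that measure the saddle point has a bond order of 0.12 for O6-C8 at the transition state and a bond order of 0.57 for C8-Br3. Expressed as progress, O6-C8 has covered 13% of the way to its product bond order, and C8-Br3 has covered 35% of the way to its product bond order. Breaking thus runs ahead of making, where the forecaster had expected a rough balance. Where has the charge gone? Bromine goes from a charge of -0.19 e on Br3 at the reactant end of the path to a charge of -0.49 e on Br3 at the transition state, and oxygen from a charge of -0.83 e on O6 at the reactant end of the path to a charge of -0.72 e on O6 at the transition state. Across the two molecules, partner A has given up 0.16 e of charge at the transition state. How far along does all this place the saddle point? On average the two forming and breaking bonds stand at 24% of their change in bond order at the transition state. As to its position on the path, the blind forecast that the transition state would be central does not hold: this is an early transition state.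

What remains is the height, and before any height can be read its convention must be stated: barriers are counted from the separated molecules; the geometries were optimised in that medium too; unless something else is named they are given in free energy (harmonic, 1 M), in a conductor-like polarizable continuum model of acetonitrile, at ωB97M-V/def2-TZVP//B3LYP-D3(BJ)/ma-def2-SVP (with p functions on hydrogen). What does it cost to deform each molecule into its shape at the saddle point? In the calculation, the electronic distortion energy of partner A at B3LYP-D3(BJ)/ma-def2-SVP (with p functions on hydrogen) in a conductor-like polarizable continuum model of acetonitrile, 0.2 kcal/mol, is smaller than that of partner B, 5.0 kcal/mol. Set against this cost is an electronic interaction energy of -4.4 kcal/mol between the two distorted partners at the transition state at B3LYP-D3(BJ)/ma-def2-SVP (with p functions on hydrogen) in a conductor-like polarizable continuum model of acetonitrile. The climb itself comes out as a barrier of 10.8 kcal/mol in free energy (harmonic, 1 M) above the separated molecules at ωB97M-V/def2-TZVP//B3LYP-D3(BJ)/ma-def2-SVP (with p functions on hydrogen) in a conductor-like polarizable continuum model of acetonitrile. The blind forecast of 21.0 kcal/mol for the barrier in free energy (harmonic, 1 M) above the separated molecules at ωB97M-V/def2-TZVP//B3LYP-D3(BJ)/ma-def2-SVP (with p functions on hydrogen) in a conductor-like polarizable continuum model of acetonitrile lies 10.2 kcal/mol over the calculated value.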